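In `C[C:3]1=[CH:6]C[CH:8]=[CH:5]1.FC(F)C[CH:2]=[O:9]>>C[C:3]1=[CH:5][C@H:8]2C[C@@H:6]1[O:9][C@H:2]2CC(F)F`, the five-membered ring on the left carries a methyl group on C3, and C3 is bonded to C6. C6 and C8 are the two ends of the diene, linked through the ring methylene. On the other partner the aldehyde carbon C2 bears a methylene, and that methylene bears the difluoromethyl group, one carbon away from C2. Two bonds form, C8-C2 and C6-O9. C5-C3 rises to a double bond, while C8-C5, C3-C6 and C2-O9 each drop to a single bond. As drawn, from left to right, this step is a hetero-Diels-Alder reaction of a diene with a heterodienophile.

The forecaster reasoned that the difluoromethyl group would act on the carbonyl through induction alone. It reasoned that the methyl group on C3 would help the diene only slightly and indirectly. The forecaster expected an endo barrier typical of an uncatalysed carbonyl partner meeting a cyclic diene. For the reaction energy, the forecaster reasoned that two pi bonds would be traded for two sigma bonds. It expected the strong carbonyl pi bond and the new bridged framework to keep the energy release below that of an all-carbon case.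

Unless the sentence names something else, read every energy as electronic energy at ωB97M-V/def2-TZVP on geometries from B3LYP-D3(BJ)/def2-SVP in the gas phase and every barrier as measured from the separated molecules. At the transition state the reacting atoms form a ring of six atoms, in the endo shape. The calculation places this saddle point at a 19.4 kcal/mol barrier in electronic energy above the separated molecules at ωB97M-V/def2-TZVP//B3LYP-D3(BJ)/def2-SVP in the gas phase. The blind forecast of 30.0 kcal/mol for the barrier in electronic energy above the separated molecules at ωB97M-V/def2-TZVP//B3LYP-D3(BJ)/def2-SVP in the gas phase was 10.6 kcal/mol too high.

That bare electronic figure opens a sequence of kinds of energy. Zero-point energy comes in with a 21.9 kcal/mol barrier in electronic energy with zero-point energy above the separated molecules at ωB97M-V/def2-TZVP//B3LYP-D3(BJ)/def2-SVP in the gas phase. The next entry is a 21.0 kcal/mol barrier in enthalpy above the separated molecules at ωB97M-V/def2-TZVP//B3LYP-D3(BJ)/def2-SVP in the gas phase. The free energy of activation is the free-energy difference between the transition state and the reactants, the quantity that enters the rate constant in transition-state theory. The harmonic treatment yields a 35.1 kcal/mol barrier in free energy (harmonic, 1 atm) above the separated molecules at ωB97M-V/def2-TZVP//B3LYP-D3(BJ)/def2-SVP in the gas phase. At B3LYP-D3(BJ)/def2-SVP in the gas phase, free energy (harmonic, 1 atm) in place of electronic energy raises the barrier, counted from the separated molecules, by 15.7 kcal/mol. Treating the low modes after Grimme yields a 35.8 kcal/mol barrier in free energy (low modes after Grimme, 1 atm) above the separated molecules at ωB97M-V/def2-TZVP//B3LYP-D3(BJ)/def2-SVP in the gas phase. Changing the standard state brings a 33.2 kcal/mol barrier in free energy (harmonic, 1 M) above the separated molecules at ωB97M-V/def2-TZVP//B3LYP-D3(BJ)/def2-SVP in the gas phase. With both changes in place the computed value is a 33.9 kcal/mol barrier in free energy (low modes after Grimme, 1 M) above the separated molecules at ωB97M-V/def2-TZVP//B3LYP-D3(BJ)/def2-SVP in the gas phase.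

The starting point of the count is a choice as well. The two partners also form a complex, a minimum at the reactant end of the path. From this minimum the calculation yields a 24.1 kcal/mol barrier in electronic energy above the complex of the two partners at ωB97M-V/def2-TZVP//B3LYP-D3(BJ)/def2-SVP in the gas phase. The same saddle point, counted from that complex, stands at a 27.3 kcal/mol barrier in free energy (low modes after Grimme, 1 M) above the complex of the two partners at ωB97M-V/def2-TZVP//B3LYP-D3(BJ)/def2-SVP in the gas phase. The distance between the two zeros can be stated directly: counted from the complex of the two partners the barrier in electronic energy at B3LYP-D3(BJ)/def2-SVP in the gas phase is 7.7 kcal/mol higher than counted from the separated molecules. One caution: in a basis of this size each partner borrows the other's basis functions once the two are close, which lowers the complex and the transition state by a few kcal/mol against the separated molecules (basis-set superposition).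

The step leads to the bicyclic ether, with oxygen O9 linking C2 and C6 and a double bond between C3 and C5. The separate molecules show a reaction energy of -15.4 kcal/mol in electronic energy between the separate, relaxed molecules of the two sides at ωB97M-V/def2-TZVP//B3LYP-D3(BJ)/def2-SVP in the gas phase. The blind forecast of -14.0 kcal/mol for the reaction energy in electronic energy between the separate, relaxed molecules of the two sides at ωB97M-V/def2-TZVP//B3LYP-D3(BJ)/def2-SVP in the gas phase was 1.4 kcal/mol too high, which counts as a hit. The path itself has a reaction energy of -8.1 kcal/mol in electronic energy between the minima at the two ends of the path at ωB97M-V/def2-TZVP//B3LYP-D3(BJ)/def2-SVP in the gas phase. Its geometry calculation has a reaction energy of -3.8 kcal/mol in electronic energy between the minima at the two ends of the path at B3LYP-D3(BJ)/def2-SVP in the gas phase.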